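`C[CH2:7][O:9][C:6](=O)[N:3](N)N`

Begin with a ring of four atoms: C7, O9, C6 and N3 are the reacting atoms, and at the saddle point they form that ring in this reaction: `C[CH2:7][O:9][C:6](=O)[N:3](N)N>>C[CH2:7][N:3](N)N.O=[C:6]=[O:9]`. The class of this step gathers steps that start from one molecule, drawn from two public data sets and recomputed at one level, in each of which, as here, a carbon-nitrogen bond forms, a carbon-nitrogen bond breaks, a carbon-oxygen bond breaks and a carbon-oxygen single bond becomes a double bond. In the steps of one class the same bonds change and the same ones share an atom; the members have at most 10 non-hydrogen atoms.

What do you start from? One neutral molecule, an ethyl ester, with no charge drawn on any atom. Walk along its chain of reacting atoms: the methylene carbon C7 of the ethyl group is bonded to O9, O9 to the carbonyl carbon C6, and C6 to N3. What else sits on these atoms? C7 bears a methyl group and two hydrogens, and C6 bears the carbonyl oxygen, which carries no label. And N3? It bears two amino groups and no hydrogen, and it is the middle atom of a chain of three nitrogens. Which bonds change? C7-O9 breaks, N3-C6 breaks, and C7-N3 forms, while C6-O9 rises to a double bond. What do you end with? Two molecules. In the first, the new bond C7-N3 places the ethyl group on the middle nitrogen. The second is carbon dioxide, where C6 bears two double bonds, one of them to O9.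

The two barriers are taken from the minimum at the reactant end of the path; one level serves throughout, B3LYP-D3(BJ)/def2-SVP in the gas phase, for geometries and harmonic frequencies too; in this class one molecule passes through the saddle point. The zero-point energy is the vibrational energy left at absolute zero; the saddle point's share less the starting point's is added to the electronic barrier. This step's barrier is 56.6 kcal/mol in electronic energy and 54.1 kcal/mol with zero-point energy: a correction of -2.5 kcal/mol. Over 123 counted steps of the class: a median correction of -1.9 kcal/mol, -2.9 kcal/mol to -1.2 kcal/mol for four in five; this step's correction lies inside that range. A margin of 1.0 kcal/mol around the electronic barrier less 1.9 kcal/mol took in at least four in five of these steps: keep it for a further step. Tried on this step: 56.6 kcal/mol with 1.9 kcal/mol taken off comes to 54.7 kcal/mol; the calculation gives 54.1 kcal/mol: 0.6 kcal/mol off, inside the margin.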